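Someone handed only the drawings would see two molecules and the bonds marked to change, and would have no number from any calculation to lean on. The step as drawn is `FC(F)(F)/[CH:7]=[CH:6]/[CH:2]=[CH2:4].CCC(=O)[C:3](C)=[CH2:8]>>CCC(=O)[C@:3]1(C)[C@H:7](C(F)(F)F)[CH:6]=[CH:2][CH2:4][CH2:8]1`. As drawn, from left to right, this step is a Diels-Alder reaction. Partner A is `[CH2:4]=[CH:2]/[CH:6]=[CH:7]/C(F)(F)F`, which bears C2, C4, C6 and C7, and partner B is `[CH2:8]=[C:3](C)C(=O)CC`, which bears C3 and C8.

Read the drawings atom by atom. Partner A is an open chain of four carbons in the order C4, C2, C6, C7, with double bonds at C4-C2 and C6-C7. C4 is a bare methylene end, and C7 carries the trifluoromethyl group. Partner B has one carbon-carbon double bond, C8-C3. C8 is a bare methylene end, and C3 carries a methyl group and the propanoyl group, whose ketone stands right next to that double bond. Two bonds form, C4-C8 and C7-C3, and they close a six-membered ring. In that ring C2-C6 rises to a double bond, while C4-C2, C6-C7 and C8-C3 each drop to a single bond. C3 ends up with four carbon neighbours. The transition state in question is endo, with the ketone's carbonyl group s-cis to the C8-C3 double bond.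

The forecaster reasoned that partner A was electron-poor through its trifluoromethyl group and that partner B was electron-poor through its ketone. Neither partner should donate well to the other, and the barrier should be high for that reason. The forecaster judged that joining C7 to C3 would be hard going, since both carbons bear substituents and C3 would become a quaternary centre. The two bare methylene ends should pair up with much less trouble. The forecaster concluded that C4-C8 would form first and be fairly short at the transition state, and that C7-C3 would lag and still be long. The cost of bringing two molecules together would come on top of the electronic mismatch and the quaternary centre in the free energy. The forecaster inferred from the two lengths that the transition state would sit at a central position, neither like the reactants nor close to the product.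

Now the calculation, and the two forming bonds come up for inspection. The optimised structure of the transition state has C4-C8 measuring 1.97 Å at the transition state. The forecast of 2.15 Å for C4-C8 was 0.18 Å too long. At the other end of the forming ring, the calculation has C7-C3 measuring 2.78 Å. The forecast of 2.65 Å for C7-C3 was 0.13 Å too short, which counts as a hit. For scale, take C4-C8 measuring 1.54 Å at the product end of the path and C7-C3 measuring 1.59 Å.

Bond orders give a second view, and here charges are IAO charges and bond orders are Wiberg bond orders in the IAO basis, at B3LYP-D3(BJ)/def2-SVP. The forming bonds show a bond order of 0.52 for C4-C8 at the transition state and a bond order of 0.17 for C7-C3. Among the bonds already present in the partners, the calculation has a bond order of 1.33 for C2-C6 and a bond order of 1.41 for C4-C2. The same structure has a bond order of 1.57 for C6-C7 and a bond order of 1.40 for C8-C3. Back on the new bonds, C4-C8 has covered 51% of the way to its product bond order, and C7-C3 has covered 18% of the way to its product bond order. Put as one figure, the two forming bonds have made 35% of their change in bond order on average. The blind forecast that the transition state would be central does not hold: the transition state is early. The path has a single stage. As for the sequence, along the path C4-C8 changes before C7-C3. Across the gap between the partners, partner A has given up 0.04 e of charge at the transition state, and partner B has taken up 0.04 e of charge at the transition state.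

That leaves the energy. Unless something else is named, barriers are counted from the separated molecules and given in free energy (low modes after Grimme, 1 M), in the gas phase, at PBE0-D3(BJ)/def2-TZVP//B3LYP-D3(BJ)/def2-SVP. Getting the partners into position has a price: the electronic distortion energy of partner A at B3LYP-D3(BJ)/def2-SVP in the gas phase, 17.2 kcal/mol, is larger than that of partner B, 13.9 kcal/mol. Set against that cost is an electronic interaction energy of -22.7 kcal/mol between the two distorted partners at the transition state at B3LYP-D3(BJ)/def2-SVP in the gas phase. The step as a whole has a reaction energy of -23.2 kcal/mol at PBE0-D3(BJ)/def2-TZVP//B3LYP-D3(BJ)/def2-SVP in the gas phase, in free energy (low modes after Grimme, 1 M), between the separate, relaxed molecules of the two sides. The saddle point itself carries a barrier of 8.5 kcal/mol at B3LYP-D3(BJ)/def2-SVP in the gas phase, in electronic energy, above the separated molecules. For the climb in free energy, the calculation comes to a barrier of 27.3 kcal/mol at PBE0-D3(BJ)/def2-TZVP//B3LYP-D3(BJ)/def2-SVP in the gas phase, in free energy (low modes after Grimme, 1 M), above the separated molecules. The blind forecast of 34.0 kcal/mol for the barrier in free energy (low modes after Grimme, 1 M) above the separated molecules at PBE0-D3(BJ)/def2-TZVP//B3LYP-D3(BJ)/def2-SVP in the gas phase was 6.7 kcal/mol too high.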